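`F[C:9]([CH:5]=[C:4]=[O:1])=[O:3].[CH:8]#[CH:2]>>F[c:9]1[cH:5][c:4](=[O:1])[cH:2][cH:8][o:3]1`

`CC(=O)OC[C:9](=[O:3])[CH:5]=[C:4]=[O:1].[CH:8]#[CH:2]>>CC(=O)OC[c:9]1[o:3][cH:8][cH:2][c:4](=[O:1])[cH:5]1`

Each of the two reactions drawn here, read from left to right, is a [4+2] cycloaddition of an alpha-oxoketene with an alkyne to a 4H-pyran-4-one.

The single change between the two structures is the group on C9: a fluorine atom in the fluoro member, an acetoxymethyl group, attached through its methylene carbon, in the acetoxymethyl member. Everything else in the two reactions is the same. One molecule in each is an alpha-oxoketene: C4 is the ketene carbon and carries O1, C5 bears one hydrogen and links C4 to C9, and C9 is the carbonyl carbon that carries O3. The other molecule in each is acetylene, with C8 and C2 joined by the triple bond. Two bonds form, O3-C8 and C4-C2, and no atom loses its link to a neighbour. O3-C9 and C5-C4 each drop to a single bond, C9-C5 rises to a double bond, and C8-C2 drops to a double bond. C9 itself gains no new neighbour; it stands directly next to O3, an atom that does. Each product is a single six-membered ring with one oxygen in it. The ring runs through O3, C9, C5, C4, C2 and C8, with O1 as the carbonyl oxygen on C4 and the varied group still on C9.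

Gaps of 1.0 kcal/mol or less are left uncalled; either member's barrier starts from the separated molecules; each structure is the one optimised at B3LYP-D3(BJ)/def2-SVP, whatever the level of its energy; electronic energy and the gas phase hold for every barrier here.

The fluoro member's barrier stands at 16.2 kcal/mol and the acetoxymethyl member's at 15.9 kcal/mol at B3LYP-D3(BJ)/def2-SVP; the gap, 0.3 kcal/mol, is too close to call.

For the fluoro member the barrier at ωB97M-V/def2-TZVP is 24.1 kcal/mol, for the acetoxymethyl member it is 22.5 kcal/mol: the two lie 1.6 kcal/mol apart, and the acetoxymethyl member has the lower barrier.

The change from B3LYP-D3(BJ)/def2-SVP to ωB97M-V/def2-TZVP moves the fluoro member's barrier by +7.9 kcal/mol and the acetoxymethyl member's by +6.6 kcal/mol: the gap (the acetoxymethyl member's barrier less the fluoro member's) goes from -0.3 kcal/mol to -1.6 kcal/mol and so moves by 1.3 kcal/mol.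

With 299 pairs of 216 reactions of this class counted, the median size of a barrier's move is 7.6 kcal/mol, that of a gap's move 0.5 kcal/mol; 0.9 kcal/mol or less holds for eight of ten gaps; among the 196 pairs with a called gap at B3LYP-D3(BJ)/def2-SVP the order is the same at ωB97M-V/def2-TZVP for 168, the other way round for none and too close to call for 28; this pair is one of those counted.

Should a further pair of this class come up, carry the gap over from B3LYP-D3(BJ)/def2-SVP to ωB97M-V/def2-TZVP unchanged and allow 0.9 kcal/mol, which covers eight cases of ten; against a gap's 0.5 kcal/mol, a barrier's own median move is 7.6 kcal/mol: twice as much or more; none of these numbers says how accurate either level is.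

With 1.3 kcal/mol, the move of this pair's gap lies beyond the 0.9 kcal/mol that eight of ten keep; the order of the two is too close to call at B3LYP-D3(BJ)/def2-SVP and called at ωB97M-V/def2-TZVP, with the acetoxymethyl member the lower.

How often such an estimate holds was counted on some computed cases of the class; for further cases it may hold less often.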